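`C[CH2:5][CH3:9].N/[CH:7]=[CH:4]/N`

Start with the ring of six reacting atoms at the saddle point, C5, H5, C4, C7, H9 and C9, and read them off the reaction as drawn: `C[CH2:5][CH3:9].N/[CH:7]=[CH:4]/N>>C[CH:5]=[CH2:9].N[CH2:7][CH2:4]N`. The bonds that change in this step: two carbon-hydrogen bonds form, two carbon-hydrogen bonds break, a carbon-carbon single bond becomes a double bond and a carbon-carbon double bond becomes a single bond; the members of its class, steps that start from two molecules, drawn from a public data set and recomputed here, share this pattern. For the class it counts which bonds change and which of them share an atom, nothing else in the molecules; no member has more than 10 non-hydrogen atoms.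

What are the two molecules? The one on the left is propane: C5 is its central carbon, carrying a methyl group, H5 and one further hydrogen, and C9 is an end carbon, carrying H9 and two further hydrogens. Its partner is an alkene with an amino group on each carbon: C4 and C7 are joined by a double bond, and each of them carries one amino group and one hydrogen. Which hydrogen goes where? C5-H5 breaks and H5-C4 forms; C9-H9 breaks and H9-C7 forms. And what is new in the products? C5-C9 rises to a double bond, giving propene, with C5 bearing the methyl group and one hydrogen and C9 bearing two hydrogens. C4-C7 drops to a single bond, giving ethylenediamine, in which C4 bears the former H5 beside its amino group and its original hydrogen, and C7 bears the former H9 in the same way.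

B3LYP-D3(BJ)/def2-SVP, gas phase, for energies, geometries and harmonic frequencies alike; in this class two molecules meet at the saddle point, and both barriers count from the separated molecules. The energy that vibrations keep at absolute zero, the zero-point energy, differs between starting point and saddle point: that difference is added to the electronic barrier. This step has an electronic barrier of 49.3 kcal/mol; with zero-point energy it stands at 46.2 kcal/mol: a correction of -3.1 kcal/mol. Among 74 steps of this class the correction runs from -4.0 kcal/mol to -2.7 kcal/mol in four cases of five, with -3.3 kcal/mol as its median; the step told here lies inside that range. For a further step of the class: its electronic barrier less 3.3 kcal/mol, margin 0.7 kcal/mol: enough in at least four of five counted steps. 49.3 kcal/mol less 3.3 kcal/mol leaves 46.0 kcal/mol; computed: 46.2 kcal/mol; the gap, 0.2 kcal/mol, lies inside the margin. B3LYP-D3(BJ)/def2-SVP puts this step's electronic barrier too low: on the same geometries ωB97M-V/def2-TZVP gives 56.5 kcal/mol.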